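`CC[N+:1](=[CH2:2])[O-:4].C/[N:9]=[CH:7]/CC(F)F`

C2-C7 and O4-N9 are the two bonds to be made in `CC[N+:1](=[CH2:2])[O-:4].C/[N:9]=[CH:7]/CC(F)F>>CC[N:1]1[CH2:2][C@@H:7](CC(F)F)[N:9](C)[O:4]1`. As drawn, from left to right, this step is a 1,3-dipolar cycloaddition of a nitrone to an imine. This way round is one of two ways in which these two partners could add; calculation alone does not settle which way such partners take in an experiment. The molecule on the left is the nitrone: N1 carries an ethyl group, a double bond to the methylene carbon C2, and a single bond to O4, with a formal positive charge on N1 and a formal negative charge on O4. The molecule on the right is the imine: N9 carries a methyl group and a double bond to C7, and C7 carries one hydrogen and a side chain, a methylene group joined to a carbon with two fluorines. C2 bonds to C7, the carbon of the imine. O4 bonds to N9, the nitrogen of the imine, which places that oxygen between two nitrogens. Nothing is broken outright: C2-N1 drops to a single bond, and C7-N9 drops to a single bond. The product has no formal charges. It is a ring of five atoms, N1, C2, C7, N9 and O4, and C7, with four different groups on it, is a stereocentre. A solvent model enters by single points alone, on the geometries optimised in the gas phase; as its zero a barrier has the separated molecules; one level serves throughout, B3LYP-D3(BJ)/def2-SVP, and the energies are electronic. This step has a barrier of 20.8 kcal/mol in a conductor-like polarizable continuum model of acetonitrile and one of 20.0 kcal/mol in the SMD (solvation model based on density) continuum model of acetonitrile, and the shift is -0.8 kcal/mol. With 65 steps of this class counted, the shifts centre on a median of -1.1 kcal/mol, with eight of ten inside -1.7 kcal/mol to -0.6 kcal/mol; this step does not belong to those counted and lies within that span; like most steps that carry a note of their own, this step was left out of the count. Where a further step of this class comes in, the estimate of the barrier in the SMD model of acetonitrile is the value in the conductor-like model of acetonitrile less 1.1 kcal/mol; that estimate has a margin of 0.6 kcal/mol, the span's greatest distance from the median; the margin is on the shift alone, not on how true either model is; at 0.6 kcal/mol the margin is over half of the median's 1.1 kcal/mol: the rule says which way the barrier shifts rather than how far. Carried out on this step, the rule gives 20.8 kcal/mol less 1.1 kcal/mol, that is 19.7 kcal/mol, while the SMD model of acetonitrile gives 20.0 kcal/mol; the gap, 0.3 kcal/mol, lies inside the margin; with nothing taken off the gap would be 0.8 kcal/mol. This step's numbers are for its endo transition state.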